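How high is the barrier of this rearrangement, when one saddle point can be quoted as several numbers?

Start with the drawing, `[CH2:7]=[C:2]([O:4][CH2:6]/[CH:9]=[CH:5]/C(C)=O)N(C)C`. C2 carries a dimethylamino group, is bonded to O4 and has a double bond to the methylene end C7. O4 is joined to the methylene carbon C6, C6 is joined to C9, and C9 has a double bond to C5. C5 bears the methyl ketone group.

The step drawn here, read from left to right, is a Claisen-type [3,3]-sigmatropic rearrangement of an allyl vinyl or allyl aryl ether, sulfide or amine.

Between the two sides, C7-C5 forms, O4-C6 breaks, C2-O4 rises to a double bond, C6-C9 rises to a double bond, C7-C2 drops to a single bond and C9-C5 drops to a single bond. The transition state here is a chair, with the ketone carbonyl group s-trans to the C9-C5 double bond and the reacting atoms in a ring of six atoms.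

The forecaster reasoned that the dimethylamino group on C2 should lower the barrier, because it would push electron density into C7. The forecaster thought that the methyl ketone on C5 would work in the opposite sense, because its conjugation with the alkene would be lost. The forecaster expected these two effects to offset each other roughly. The forecaster reasoned that gaining an amide carbonyl and a carbon-carbon single bond should release energy. The forecaster expected the lost conjugation to cost a part of that.

Now to the calculation. The level is ωB97M-V/def2-TZVP//B3LYP-D3(BJ)/def2-SVP in the gas phase and the energies are given in electronic energy, unless something else is named; a barrier is counted from the reactant at its lowest located minimum. For this chair transition state the calculation finds a 24.5 kcal/mol barrier in electronic energy above the reactant at its lowest located minimum at ωB97M-V/def2-TZVP//B3LYP-D3(BJ)/def2-SVP in the gas phase. The blind forecast of 25.0 kcal/mol for the barrier in electronic energy above the reactant at its lowest located minimum at ωB97M-V/def2-TZVP//B3LYP-D3(BJ)/def2-SVP in the gas phase was 0.5 kcal/mol too high, which counts as a hit. The step as a whole, through to `C=C[C@@H](CC(=O)N(C)C)C(C)=O`, comes to a -34.8 kcal/mol reaction energy in electronic energy between the separate, relaxed molecules of the two sides at ωB97M-V/def2-TZVP//B3LYP-D3(BJ)/def2-SVP in the gas phase. The blind forecast of -19.0 kcal/mol for the reaction energy in electronic energy between the separate, relaxed molecules of the two sides at ωB97M-V/def2-TZVP//B3LYP-D3(BJ)/def2-SVP in the gas phase was 15.8 kcal/mol too high.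

Back to your question: the saddle point stays the same, and we walk through the kinds of energy. The first rung is a 23.7 kcal/mol barrier in electronic energy with zero-point energy above the reactant at its lowest located minimum at ωB97M-V/def2-TZVP//B3LYP-D3(BJ)/def2-SVP in the gas phase. The next rung carries a 23.1 kcal/mol barrier in enthalpy above the reactant at its lowest located minimum at ωB97M-V/def2-TZVP//B3LYP-D3(BJ)/def2-SVP in the gas phase. The free energy of activation is the difference in free energy between the transition state and the reactant, the quantity that enters the rate of the step. On that rung the calculation arrives at a 25.6 kcal/mol barrier in free energy (harmonic, 1 atm) above the reactant at its lowest located minimum at ωB97M-V/def2-TZVP//B3LYP-D3(BJ)/def2-SVP in the gas phase. Handling the low modes gives a 24.8 kcal/mol barrier in free energy (low modes after Grimme, 1 atm) above the reactant at its lowest located minimum at ωB97M-V/def2-TZVP//B3LYP-D3(BJ)/def2-SVP in the gas phase. A change of standard state gives a 25.6 kcal/mol barrier in free energy (harmonic, 1 M) above the reactant at its lowest located minimum at ωB97M-V/def2-TZVP//B3LYP-D3(BJ)/def2-SVP in the gas phase and a 24.8 kcal/mol barrier in free energy (low modes after Grimme, 1 M) above the reactant at its lowest located minimum at ωB97M-V/def2-TZVP//B3LYP-D3(BJ)/def2-SVP in the gas phase.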